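What exactly is drawn? `C[C@@H](Cc1nsc(Nc2ccc(F)cc2)n1)[OH:9].CC(C)[C:8](=O)[n+:4]1ccc(N2CCCC2)cc1.CC(C)C(=O)[O-:6]>>CC(C)[C:8](=O)[O:9][C@@H](C)Cc1nsc(Nc2ccc(F)cc2)n1.CC(C)C(=O)[OH:6].c1c[n:4]ccc1N1CCCC1`. On the left, O9 of the substrate bears H9. In the isobutyryl pyrrolidinopyridinium, the carbonyl carbon C8 is bonded to the ring nitrogen N4, which carries the formal positive charge. In the isobutyrate, O6 carries the formal negative charge. On the right, O9 is bonded to C8 in the ester, O6 bears the former H9 in the acid, and N4 is a neutral ring nitrogen. O9-C8 and H9-O6 form; C8-N4 and O9-H9 break.

The step is an acyl transfer from an acyl pyridinium ion to an alcohol, with a carboxylate taking the proton.

What has to be known about this step? Two things stand out: how high its barrier is, and how long the two bonds at C8 are at the transition state.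

The forecaster saw the structures, the bonds that change, the method and the questions, and no number. The forecaster reasoned that charge annihilation would make the overall step strongly downhill, so the barrier should be moderate. It reasoned that the tightly bound ion pair expected in the gas phase would have to reorganize and would lose some electrostatic attraction. The forecaster judged that the pyrrolidino group would donate electrons into the ring and strengthen the acylpyridinium, which would make the departing ring a poorer leaving group than plain pyridine and raise the cost further. The forecaster pictured one concerted event with no stable tetrahedral intermediate. The forecaster expected C8-N4 to stretch at the transition state, since a neutral leaving group should depart easily once electron density enters the carbonyl. The forecaster expected the forming O9-C8 to stand well beyond a normal ester single bond but to be clearly bonding.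

Any energy needs its terms stated: counting starts at the minimum at the start of the path, with gas-phase electronic energy; in that minimum the molecules form one complex. The origin of coordinates and energies is a neural network potential, OrbMol v2. The potential was trained to match ωB97M-V with def2-TZVPD. A small network trained on related steps at the potential's target DFT level corrected each electronic energy.

How high is the climb, then? The calculation arrives at a barrier of 5.5 kcal/mol. The blind forecast of 14.0 kcal/mol for the barrier ended up 8.5 kcal/mol too high. The barrier counts from a single conformer and arrangement of the partners, and a lower one is not ruled out.

What happens to the proton? The Wiberg bond orders come from GFN2-xTB. The pair O9 and H9 shows O9-H9 measuring 1.00 Å in the path's first minimum and O9-H9 measuring 1.16 Å at the saddle point. The pair H9 and O6 shows an H9-O6 distance of 1.26 Å at the saddle and H9-O6 measuring 0.98 Å at the product end of the path. In bond orders, the saddle point has O9-H9 with a bond order of 0.45 in the transition state and H9-O6 with a bond order of 0.37.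

Now the carbon and the alcohol oxygen. The bond order there is that of O9-C8 with a bond order of 0.32. What do the distances say? The optimised structures have O9-C8 at 1.37 Å at the end of the path and O9-C8 measuring 1.92 Å in the transition state. The guess of 1.75 Å for O9-C8 turned out 0.17 Å too short.

That leaves the bond to the ring nitrogen. Its bond order is that of C8-N4 with a bond order of 0.81. The computed geometries show a C8-N4 separation of 1.48 Å at the reactant end and C8-N4 measuring 1.54 Å at the saddle. The forecast of 1.75 Å for C8-N4 lay 0.21 Å too long. Zero-point energy is not part of the electronic energies, and a hydrogen moves in this step. The path ends with the pyridine off the carbon, and a shallow adduct in between cannot be ruled out at the reference level.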